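What could the forecaster see, and what was hidden from it? It saw the drawn reactant `[H]/N=[CH:7]/[C:6](C)=[C:3](/N)[N:9](N)N`, the two products `C[C:6]#[C:3]N` and `[H]/N=[CH:7]/[N:9](N)N`, and which bonds change. It saw no energy, no distance and no bond order.

The drawing itself says this. N9 carries two amino groups and is bonded to C3. C3 also carries an amino group and is double-bonded to C6. C6 carries a methyl group and the imine carbon C7. In the step N9-C7 forms, C6-C7 breaks and N9-C3 breaks. The molecule falls into two fragments. N9, C3, C6 and C7 are the four reacting atoms, and they close a ring of four atoms at the transition state.

From this the forecaster reasoned toward a barrier. It reasoned that a nitrogen shifting across a four-membered arrangement would have poor overlap and would be costly. The forecaster argued that two single bonds are given up for one new bond, and that the extra bonding in the alkyne should repay only part of this. It thought that the substituents on C3 and C6 would help the emerging alkyne, and that the amino groups on N9 should ease the migration. The forecaster concluded that the barrier should be high all the same.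

Then the look of the transition state. The forecaster assumed that the reaction costs energy, and that the alkyne would have to be largely in place for the fragmenting bond to release. It therefore expected a transition state like the products. N9 was expected to stand well away from C3 and already fairly close to C7.

What has to be known to test this? The geometry of the saddle point comes before anything else. Is it a genuine saddle point? The optimised structure has a single imaginary frequency of 355i cm-1. How far has N9 moved from C3? The starting value is an N9-C3 distance of 1.37 Å at the reactant end of the path, and the saddle point shows an N9-C3 distance of 2.15 Å at the transition state. The forecast of 2.10 Å for N9-C3 was 0.05 Å too short, which counts as a hit.

How close is N9 to C7? The computed structure has an N9-C7 distance of 1.53 Å, to be set beside an N9-C7 distance of 1.38 Å at the product end of the path. On this distance, the blind forecast of 1.85 Å for N9-C7 at the transition state was 0.32 Å too long.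

What of the third bond? The path begins with a C6-C7 distance of 1.44 Å at the reactant end of the path and reaches a C6-C7 distance of 1.66 Å at the transition state.

Distances alone do not tell how much bonding remains. A convention is needed here: bond orders are Wiberg bond orders in the IAO basis and charges are IAO charges, at B3LYP-D3(BJ)/def2-SVP. By that measure N9-C3 has covered 77% of the way to its product bond order at the transition state, and N9-C7 has covered 73% of the way to its product bond order. For the carbon-carbon bond, C6-C7 has covered 42% of the way to its product bond order. Which of the two breaking bonds keeps its bonding? The bond order of C6-C7 at the transition state, 0.71, is larger than that of N9-C3, 0.27. The alkyne bond can be asked about too, and the calculation finds a C3-C6 bond order of 1.97 at the transition state. Over the whole set, on average the three forming and breaking bonds stand at 64% of their change in bond order. Where along the path does that place the saddle point? The blind forecast that the transition state would be late holds: the transition state is late.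

Which motion carries the system over the top? In the calculation, of the stretching of the three forming and breaking bonds in the imaginary mode, N9-C3 makes up 74%, while of the stretching of the three forming and breaking bonds in the imaginary mode, C6-C7 makes up 22%.

Only the energy is still open, and it needs its convention: energies are given in electronic energy at M06-2X/def2-TZVP//B3LYP-D3(BJ)/def2-SVP in the gas phase, unless something else is named, and a barrier is counted from the minimum at the reactant end of the path. How do the two ends of the path compare? Between them lies a 30.3 kcal/mol reaction energy in electronic energy between the minima at the two ends of the path at M06-2X/def2-TZVP//B3LYP-D3(BJ)/def2-SVP in the gas phase. How high is the saddle point? The climb comes out as an 86.8 kcal/mol barrier in electronic energy above the minimum at the reactant end of the path at M06-2X/def2-TZVP//B3LYP-D3(BJ)/def2-SVP in the gas phase. Against that number, the blind forecast of 48.0 kcal/mol for the barrier in electronic energy above the minimum at the reactant end of the path at M06-2X/def2-TZVP//B3LYP-D3(BJ)/def2-SVP in the gas phase was 38.8 kcal/mol too low.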